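As drawn in `[BH3-:9][NH3+:8].CC(C)[C:2](C)=[O:7]>>[BH2:9][NH2:8].CC(C)[C@@H:2](C)[OH:7]`, a methyl group and an isopropyl group sit on the carbonyl carbon C2 of the ketone `C[C:2](=[O:7])C(C)C`, and the carbonyl oxygen O7 carries nothing beyond its double bond to C2. The isopropyl group is joined to C2 through a carbon that bears one hydrogen and two methyl groups. In the other molecule, `[BH3-:9][NH3+:8]`, a single bond joins the boron atom B9 to the nitrogen atom N8; each of these two atoms bears three hydrogens, and the drawing gives B9 a formal negative charge and N8 a formal positive charge. As drawn, from left to right, this step is a transfer of two hydrogens from an amine borane to a carbonyl group.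

Of the three hydrogens on N8 the transfer concerns H8, and of the three on B9 it concerns H9. The H8-N8 bond breaks and H8-O7 forms; the B9-H9 bond breaks and H9-C2 forms. H8 thus leaves the formally positive N8 for the oxygen, and H9 leaves the formally negative B9 for the carbon. The C2-O7 bond drops to a single bond in the same step. The methyl and isopropyl groups on C2 keep all their bonds, as do the remaining hydrogens on B9 and N8. In `[BH2:9][NH2:8]`, B9 and N8 each bear two hydrogens, and neither carries a formal charge as drawn. The new bonds to H8 and H9 make the ketone a secondary alcohol, `CC(C)[C@@H:2](C)[OH:7]`: C2 now bears the former H9, the hydroxyl oxygen O7, a methyl group and an isopropyl group, and the product is drawn as one of its two configurations at C2.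

The geometries come from B3LYP-D3(BJ)/def2-SVP; the barriers, electronic energies in the gas phase, count from the complex of the two partners. Counted from the separated molecules this step's barrier at B3LYP-D3(BJ)/def2-SVP is 0.1 kcal/mol: the two first bind to a complex 13.4 kcal/mol below them, and it is from that complex that the climb to the saddle point starts; so the barriers here count from it. Keep basis-set superposition in mind: with a double-zeta basis, partners that sit close use each other's basis functions, so the complex and the saddle point both come out a few kcal/mol too low relative to the separated molecules. 13.5 kcal/mol at B3LYP-D3(BJ)/def2-SVP, 14.9 kcal/mol at B3LYP-D3(BJ)/def2-TZVP: this step's barrier moves by +1.4 kcal/mol between the two. Among the 155 steps of its class computed alike the median move is +1.4 kcal/mol; between +0.7 kcal/mol and +1.9 kcal/mol lie eight of ten: this step lies inside that span. For a next step of this class computed alike: add the class's median to the barrier at B3LYP-D3(BJ)/def2-SVP and allow for 0.7 kcal/mol: in eight of ten or more of these steps the sum lay that near the barrier at B3LYP-D3(BJ)/def2-TZVP. For this step the sum is 14.9 kcal/mol and the barrier at B3LYP-D3(BJ)/def2-TZVP 14.9 kcal/mol: 0.0 kcal/mol apart, within the allowance; with nothing added the two barriers lie 1.4 kcal/mol apart; this step is one of the 155 steps counted.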